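In `C[B:9](C)[C@H:8]1[CH:3]=[CH:2][CH:1]=[C:5]1CC#N>>C[B:9](C)[C@@:5]1(CC#N)[CH:8]=[CH:3][CH:2]=[CH:1]1`, one bond has to be made and one broken: B9-C5 forms and B9-C8 breaks. As drawn, from left to right, this step is a [1,5]-sigmatropic shift of a boryl group around a cyclopentadiene ring.

The reactant is a five-membered carbon ring with a dimethylboryl group on C8. Boron B9 carries its two methyl groups and C8, three bonds in all, and the molecule has no formal charge on any atom. C8 is the saturated ring carbon: it bears B9 and one hydrogen and is joined to C3 and C5. The remaining four ring carbons make up the diene, with double bonds between C2 and C3 and between C1 and C5. C1, C2 and C3 each bear one hydrogen. C5 bears no hydrogen; it carries the cyanomethyl group, a methylene carbon that links the ring to the cyano group. C5 and C8 are neighbours in the ring, so boron ends up on the ring atom next to the one it started from.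

The double bonds of the ring change places as well. C5-C1 drops to a single bond. C2-C3 drops to a single bond. C8-C3 rises to a double bond. C1-C2 rises to a double bond. The two methyl groups stay on boron, and the cyano group stays as drawn.

The product has a new diene running through C8, C3, C2 and C1, with a hydrogen on each of these carbons, and C5 is now the saturated ring carbon, bearing both B9 and the cyanomethyl group.

Counted from the reactant at its lowest located minimum: electronic energies, gas phase, geometries from B3LYP-D3(BJ)/def2-SVP throughout. At M06-2X/def2-TZVP this step's barrier is 6.8 kcal/mol, at ωB97M-V/def2-TZVP 7.4 kcal/mol: a move by +0.6 kcal/mol. Over 44 steps of the class, computed alike, that change has a median of +0.6 kcal/mol; its middle eight tenths run from 0.0 kcal/mol to +0.9 kcal/mol: this step lies inside that span. A next step of this class computed alike: its barrier at M06-2X/def2-TZVP plus the class's median, give or take 0.6 kcal/mol, is what to expect at ωB97M-V/def2-TZVP: it held in eight of ten or more of these steps. For this step the sum is 7.4 kcal/mol and the barrier at ωB97M-V/def2-TZVP 7.4 kcal/mol: 0.0 kcal/mol apart, within the allowance; without the median added the miss is 0.6 kcal/mol; this step is itself among the 44 steps counted.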